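On the left of `CS[C:3](=[S:2])[O:8][c:7]1ccc(C(=O)N(C)C)cc1>>CS[C:3]([S:2][c:7]1ccc(C(=O)N(C)C)cc1)=[O:8]`, C3 carries a methylthio group, a double bond to S2 and a single bond to O8, and O8 links C3 to the ring carbon C7. As drawn, from left to right, this step is a 1,3 shift of an aryl group from oxygen to sulfur in O-aryl thiono compounds. The reactant is a dithiocarbonate, in which the atoms S2, C3, O8 and C7 form an open chain that ends in a benzene ring. That ring has two substituents: the oxygen O8 at C7 and, para to C7, a dimethylamide group, whose carbonyl carbon is bonded directly to the ring and whose nitrogen carries two methyl groups. Both ring carbons next to C7 carry hydrogen. The product is an isomer of the reactant and also a dithiocarbonate. Its atom C3 has a carbonyl oxygen, O8, and two sulfur neighbours: the sulfur of the methylthio group and S2. The new bond on the product side is C7-S2, which joins the ring carbon to sulfur. The bond that is gone is C7-O8. On the product side, S2 bridges C3 and C7, whereas O8 is bonded to C3 alone. O8-C3 rises to a double bond. C3-S2 drops to a single bond. The energies are electronic, in the gas phase; reaction energies are differences between the reactant and the product, each at its lowest located minimum; one set of geometries, optimised at B3LYP-D3(BJ)/def2-SVP, serves both levels. At B3LYP-D3(BJ)/def2-SVP this step's reaction energy is -13.1 kcal/mol; at B3LYP-D3(BJ)/def2-TZVP it is -15.5 kcal/mol; that is a shift of -2.4 kcal/mol. Over 253 counted steps of this class, the median shift is -2.4 kcal/mol, with eight of ten between -2.9 kcal/mol and -2.2 kcal/mol; this step is among those counted and lies inside that span. For a further step in this class, take 2.4 kcal/mol off its reaction energy at B3LYP-D3(BJ)/def2-SVP to estimate the one at B3LYP-D3(BJ)/def2-TZVP, usually to within 0.5 kcal/mol (how far that span reaches from its median); that margin is on the change of level alone. Worked on this step, -13.1 kcal/mol less 2.4 kcal/mol makes -15.5 kcal/mol: the value at B3LYP-D3(BJ)/def2-TZVP, to the tenth; if the 2.4 kcal/mol is left out, the gap comes to 2.4 kcal/mol.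

How often such an estimate holds was counted on some computed cases of the class; for further cases it may hold less often.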